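`C[CH:1]=[C:5]=O.Fc1cc(F)cc([CH:8]=[O:3])c1>>C[C@H:1]1[C:5](=O)[O:3][C@H:8]1c1cc(F)cc(F)c1`

`C[CH:1]=[C:5]=O.C1COC([CH:8]=[O:3])O1>>C[C@@H:1]1[C:5](=O)[O:3][C@@H:8]1C1OCCO1`

As drawn, from left to right, either reaction is a [2+2] cycloaddition of a ketene with a carbonyl compound to a beta-lactone.

The single change between the two structures is the group on C8, which is 3,5-difluorophenyl in the 3,5-difluorophenyl member and 1,3-dioxolan-2-yl in the 1,3-dioxolan-2-yl member. The first group is a benzene ring with fluorine at the two positions meta to its point of attachment. The second is a saturated five-membered ring with two oxygen atoms, attached through the carbon that lies between them. In each aldehyde, C8 is the carbonyl carbon and O3 the carbonyl oxygen, which places the changed group directly on an atom that gains a bond. The partner in each member is the same ketene: C1 bears a methyl group and a hydrogen, and C5 is the central carbon, doubly bonded to C1 and to the ketene oxygen. In each reaction, C1-C8 forms and C5-O3 forms. No bond is drawn as breaking: C1-C5 drops to a single bond, and C8-O3 drops to a single bond. Each product is a beta-lactone, a four-membered ring of three carbons and one oxygen, with a carbonyl group in the ring. There, C1 carries the methyl group, and O3 links C5 to C8.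

All barriers here are electronic energies in the gas phase; for either member a barrier is the height above the separated molecules; a gap is called only where it is larger than 1.0 kcal/mol; each structure is the one optimised at B3LYP-D3(BJ)/def2-SVP, whatever the level of its energy.

At M06-2X/def2-TZVP the calculation gives 24.7 kcal/mol for the 3,5-difluorophenyl member and 23.3 kcal/mol for the 1,3-dioxolan-2-yl member; between the two lies a gap of 1.4 kcal/mol, the 1,3-dioxolan-2-yl member being the lower.

At ωB97M-V/def2-TZVP, the 3,5-difluorophenyl member has a barrier of 24.3 kcal/mol and the 1,3-dioxolan-2-yl member one of 21.7 kcal/mol: the 1,3-dioxolan-2-yl member has the lower one, by 2.6 kcal/mol.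

Set against M06-2X/def2-TZVP, ωB97M-V/def2-TZVP moves the 3,5-difluorophenyl member's barrier by -0.4 kcal/mol and the 1,3-dioxolan-2-yl member's by -1.6 kcal/mol; the 1,3-dioxolan-2-yl member's barrier less the 3,5-difluorophenyl member's makes a gap of -1.4 kcal/mol before the change and of -2.6 kcal/mol after, a move of 1.2 kcal/mol.

Taking the counted pairs of the class together, 461 pairs of 357 reactions, a barrier's move has a median size of 1.0 kcal/mol, a gap's move one of 0.2 kcal/mol, and eight of ten gaps move by no more than 0.6 kcal/mol; the order that is called at M06-2X/def2-TZVP, in 335 pairs, stands at ωB97M-V/def2-TZVP in 322, is turned round in none and is too close to call in 13; this pair is one of those counted.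

If a further pair of this class is in question, the gap at ωB97M-V/def2-TZVP is usually found within 0.6 kcal/mol of the gap at M06-2X/def2-TZVP; against a gap's 0.2 kcal/mol, a barrier's own median move is 1.0 kcal/mol: twice as much or more; these numbers leave aside how near either level comes to the truth.

This pair's own move of the gap, 1.2 kcal/mol, lies beyond the 0.6 kcal/mol of eight in ten; and the order stands: the lower barrier is the 1,3-dioxolan-2-yl member's at M06-2X/def2-TZVP and at ωB97M-V/def2-TZVP.

How often such an estimate holds was counted on some computed cases of the class; for further cases it may hold less often.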